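Groups first, read straight off the drawing: `CC[C:8](C)=[N+:3]=[N-:6].Cl[C:1]#[CH:5]>>CC[C@@:8]1(C)[N:3]=[N:6][C:1](Cl)=[CH:5]1`. The diazo compound `CC[C:8](C)=[N+:3]=[N-:6]` has its carbon end at C8, and C8 carries one methyl group and one ethyl group, with no hydrogen on it. Next to C8 stands N3, the middle nitrogen, with the formal plus charge. N6, the outer nitrogen, has the formal minus charge and carries no group at all. The other partner, `[CH:5]#[C:1]Cl`, is a two-carbon alkyne: C1 carries a chlorine atom, C5 carries one hydrogen, and those are the sole substituents on the triple bond. Each partner has two distinct reacting ends, worth keeping straight when reading the labels. As drawn, from left to right, this step is a 1,3-dipolar cycloaddition of a diazo compound to an alkyne.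

Now the bonds, atom by atom. Two new bonds form. C8-C5 joins the carbon end of the diazo compound to the alkyne carbon bearing hydrogen. N6-C1 joins the outer nitrogen to the alkyne carbon bearing chlorine. C8-N3, a double bond in the diazo compound, drops to a single bond. C5-C1, the triple bond of the alkyne, drops to a double bond. Note for later: the chlorine stays on C1, the hydrogen stays on C5, and the methyl and ethyl groups stay on C8. Every atom of both partners ends up in the one product, `CC[C@:8]1(C)[CH:5]=[C:1](Cl)[N:6]=[N:3]1`, and the formal charges on N3 and N6 are gone from its drawing.

Walk round that product: C8 to N3, N3 to N6, N6 to C1, C1 to C5, C5 back to C8. That makes a five-membered ring with a nitrogen-nitrogen double bond and a carbon-carbon double bond in it, and C8 is the one saturated ring atom. C8 now has four different neighbours (methyl, ethyl, N3 and C5), and the product is drawn with one configuration at that centre. The chlorine-bearing ring carbon C1 sits next to N6, while C5, with its hydrogen, sits next to C8 and its two alkyl groups. At the saddle point the five atoms C8, C5, C1, N6 and N3 form a ring of five atoms.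

How far a bond has come means the share that it has made of its change in Wiberg bond order between the path's two ends; energies are electronic, at B3LYP-D3(BJ)/def2-SVP, in the gas phase, counted from the complex of the two partners. The step has a barrier of 12.3 kcal/mol and a reaction energy of -57.8 kcal/mol. The saddle point has C8-C5 at 2.29 Å (bond order 0.26) and N6-C1 at 2.39 Å (bond order 0.21). There the two forming bonds have come 22% of their way on the mean; in its class, 233 steps computed alike, the median is 27% and eight of ten lie between 23% and 30%: this step lies at the lower edge of that span, within a point of its end. These steps split at their median reaction energy, -44.0 kcal/mol: the more downhill half has its saddle points at a median of 25%, the other half at 28%: in this class the bonds have come less far at the saddle points of the more downhill steps; this step is of the more downhill half. Its class beside two others computed alike, in the order of their median reaction energies; each gives that median and the median of how far the bonds have come at the saddle points: this step's own class, 233 steps: -44.0 kcal/mol, 27%; 45 steps of the kind a 1,3-dipolar cycloaddition of an azimine to an alkene: -26.9 kcal/mol, 39%; 382 steps of the kind an azide-tetrazole ring closure: +0.9 kcal/mol, 36%. Eight of ten or more of the steps of this step's class keep within 4 points of its median; allow for as much on a next step of the class; less far the more downhill that next step is. At the more reliable ωB97M-V/def2-TZVP the median reaction energy for the azide-tetrazole ring closure would be about -5 kcal/mol in place of +0.9 kcal/mol, so over half of the steps counted for it are downhill, not uphill.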